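`CN1[CH2:8][CH:4]=[CH:9][CH2:3]1>>Cn1[cH:8][cH:4][cH:9][cH:3]1.[H][H]`

`CN1[CH2:8][CH:4]=[C:9](Br)[CH2:3]1>>Cn1[cH:8][cH:4][c:9](Br)[cH:3]1.[H][H]`

Read from left to right, both reactions drawn here are of one class: each is a loss of dihydrogen from a five-membered ring (a 1,4-elimination across the ring).

Same in the hydrogen member and the bromo member: a five-membered ring of one nitrogen and four carbons, a methyl group on that nitrogen, and a C4-C9 double bond. C8 and C3 are the two ring carbons bonded to nitrogen. Each carries two hydrogens, with H8 on C8 and H3 on C3. In both members, H8-C8 and C3-H3 break and H8-H3 forms. C4-C9 drops to a single bond, and C8-C4 and C9-C3 rise to double bonds. The one change, easy to miss in the drawings: the hydrogen member has a hydrogen on C9, the bromo member a bromine. C9 gives up neither H8 nor H3; it stands right next to C3, which gives up H3. Products: dihydrogen and a pyrrole ring with the methyl group on nitrogen, plus the bromine still on C9 in the bromo member.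

One set of geometries, from the gas phase, serves both media; a gap is called only where it is larger than 1.0 kcal/mol; both members' barriers are counted from the reactant at its lowest located minimum; electronic energy and the level B3LYP-D3(BJ)/def2-SVP apply to every barrier here.

In the gas phase the calculation gives 45.2 kcal/mol for the hydrogen member and 46.7 kcal/mol for the bromo member; the hydrogen member's is the lower by 1.5 kcal/mol.

For the hydrogen member the barrier in a conductor-like polarizable continuum model of acetonitrile is 43.9 kcal/mol, for the bromo member it is 45.5 kcal/mol: the hydrogen member has the lower barrier, by 1.6 kcal/mol.

Set against the gas phase, the conductor-like model of acetonitrile moves the hydrogen member's barrier by -1.3 kcal/mol and the bromo member's by -1.2 kcal/mol; the gap between the two, counted as the bromo member's barrier less the hydrogen member's, changes from +1.5 kcal/mol to +1.6 kcal/mol, by 0.1 kcal/mol.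

Over 245 counted pairs, made of 213 reactions of this class, barriers move by 0.5 kcal/mol in the median, gaps by 0.1 kcal/mol, each taken without its sign; in eight of ten pairs the gap moves by 0.2 kcal/mol at most; 72 of the pairs have a gap that is called in the gas phase: in the conductor-like model of acetonitrile the order is kept in 64 of these, turned round in none and too close to call in 8; the count takes in this pair too.

For a further pair of this class, take the gap in the gas phase as the estimate of the gap in the conductor-like model of acetonitrile, usually to within 0.2 kcal/mol; against a gap's 0.1 kcal/mol, a barrier's own median move is 0.5 kcal/mol: twice as much or more; the 0.2 kcal/mol comes from the spread of the gaps' moves and says nothing of the error of the continuum model.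

Here the gap moves by 0.1 kcal/mol, which is within the allowance of 0.2 kcal/mol; the order of the two holds, with the hydrogen member the lower in the gas phase as in the conductor-like model of acetonitrile.

How often such an estimate holds was counted on some computed cases of the class; for further cases it may hold less often.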